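The reaction as drawn is `C/[N+:5]([CH2-:2])=[CH:1]/C.CO[CH:6]=[CH2:9]>>CO[C@H:6]1[C@H:1](C)[N:5](C)[CH2:2][CH2:9]1`. On the left, C1 carries a methyl group and a hydrogen and is double-bonded to N5, which bears the positive formal charge and a methyl group of its own. C2, a methylene end on N5, bears the negative formal charge. In the alkene, C6 carries the methoxy group and C9 is a methylene end.

As drawn, from left to right, this step is a 1,3-dipolar cycloaddition of an azomethine ylide to an alkene.

Two bonds form, C1-C6 and C2-C9. C1-N5 drops to a single bond, and so does C6-C9. The saddle point of this path is endo, and its reacting atoms form a ring of five atoms. How high is that saddle point, and which number deserves the name "the barrier"?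

A height needs a convention before it can be quoted. The setting, unless another is named: electronic energy, ωB97M-V/def2-TZVP//B3LYP-D3(BJ)/def2-SVP, the gas phase, with a barrier measured from the separated molecules. The calculation assigns the step a 4.6 kcal/mol barrier at ωB97M-V/def2-TZVP//B3LYP-D3(BJ)/def2-SVP in the gas phase, in electronic energy, above the separated molecules.

What happens once the vibrations enter? With the zero-point term, the step has a 6.3 kcal/mol barrier at ωB97M-V/def2-TZVP//B3LYP-D3(BJ)/def2-SVP in the gas phase, in electronic energy with zero-point energy, above the separated molecules. The enthalpy count comes out as a 5.5 kcal/mol barrier at ωB97M-V/def2-TZVP//B3LYP-D3(BJ)/def2-SVP in the gas phase, in enthalpy, above the separated molecules.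

The next kind of energy is the one tied to a rate. The free energy of activation is the free-energy difference between the saddle point and the starting state, and it is the quantity that enters the rate constant of transition-state theory. The harmonic treatment yields a 19.3 kcal/mol barrier at ωB97M-V/def2-TZVP//B3LYP-D3(BJ)/def2-SVP in the gas phase, in free energy (harmonic, 1 atm), above the separated molecules. The treatment of the low modes yields a 19.3 kcal/mol barrier at ωB97M-V/def2-TZVP//B3LYP-D3(BJ)/def2-SVP in the gas phase, in free energy (low modes after Grimme, 1 atm), above the separated molecules. With the other standard state, the step has a 17.4 kcal/mol barrier at ωB97M-V/def2-TZVP//B3LYP-D3(BJ)/def2-SVP in the gas phase, in free energy (low modes after Grimme, 1 M), above the separated molecules.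

From where does the count start? Up to now the zero has been the separated molecules. The two partners also form a complex, and that is a zero of its own. Counted from it, the saddle point has a 7.3 kcal/mol barrier at ωB97M-V/def2-TZVP//B3LYP-D3(BJ)/def2-SVP in the gas phase, in electronic energy, above the complex of the two partners. The free-energy count from the complex comes to a 9.8 kcal/mol barrier at ωB97M-V/def2-TZVP//B3LYP-D3(BJ)/def2-SVP in the gas phase, in free energy (low modes after Grimme, 1 atm), above the complex of the two partners.

Where does the step lead?

The step has a reaction energy of -61.8 kcal/mol at ωB97M-V/def2-TZVP//B3LYP-D3(BJ)/def2-SVP in the gas phase, in electronic energy, between the minima at the two ends of the path.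

The step also has a reaction energy of -54.6 kcal/mol at B3LYP-D3(BJ)/def2-SVP in the gas phase, in electronic energy, between the minima at the two ends of the path.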